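The forecaster had before it the two drawn reactants, the drawn product, the list of bonds that change and the method to be used. It had no energy, no geometry and no orbital of the calculation. The structures themselves are quickly read: partner A is `C[CH:3]=[N+:9]=[N-:2]`, which bears N2, C3 and N9, and partner B is `CC(=O)[C:8]1=[CH:1]C(=O)C=CC1=O`, which bears C1 and C8. The whole reaction, with labels on the reacting atoms, is `C[CH:3]=[N+:9]=[N-:2].CC(=O)[C:8]1=[CH:1]C(=O)C=CC1=O>>CC(=O)[C@@:8]12C(=O)C=CC(=O)[C@@H:1]1[C@H:3](C)[N:9]=[N:2]2`. In partner A the carbon C3 carries a methyl group and a hydrogen, and it is joined through the central nitrogen N9 to the terminal nitrogen N2. In partner B the ring carbon C8 carries the acetyl group, and its neighbour C1 carries a hydrogen. Each of these two ring carbons is also attached to a ring carbonyl carbon. Two new bonds appear in the product, C3-C1 and N2-C8. The atoms C1, C3, N9, N2 and C8 thereby close a five-membered ring fused to the six-membered carbocycle.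

From this picture the forecaster reasoned that C3 would be the nucleophilic end of the three-atom unit. It thought that C1 would be a strongly electrophilic carbon of a double bond flanked by carbonyl groups. The forecaster expected the filled orbital of partner A to push electrons from C3 toward C1, and it expected N2 to approach the substituted carbon C8 at a greater distance. The bond to the carbon bearing the acetyl group should therefore stay the longer of the two at the saddle point, in the forecaster's view. On the energy, the forecaster argued that a reactive diazoalkane should add readily to a double bond activated three times over, and it expected a positive barrier of ordinary size for such additions. The forecaster assumed that the ring closure would release much energy. It concluded that the transition state would be early, with even the shorter of the forming bonds still long.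

The geometry of the saddle point comes first, where the reacting atoms form a ring of five atoms and a carbonyl group is in the s-cis arrangement with the reacting double bond beside it. The optimised structure has C3-C1 at 2.10 Å at the transition state, against C3-C1 at 1.55 Å at the product end of the path. On this carbon-carbon distance, the blind forecast of 2.20 Å for C3-C1 at the transition state came out 0.10 Å too long, which counts as a hit. The other contact is found as N2-C8 at 2.49 Å, to be set beside N2-C8 at 1.51 Å at the product end of the path. The blind forecast of 2.85 Å for N2-C8 at the transition state came out 0.36 Å too long.

How far the electrons have moved is a separate question from the distances, and it needs a convention: by bond order is meant the Wiberg bond order in the IAO basis, by charge the IAO charge, at B3LYP-D3(BJ)/def2-SVP. On that footing C3-C1 stands at 41% of its change in bond order at the transition state, and N2-C8 stands at 16% of its change in bond order. Across the pair, the two forming bonds have made 28% of their change in bond order on average. As to where the saddle point lies along the path, the blind forecast that the transition state would be early holds: the transition state is early. The flow of charge between the molecules can be stated as well: partner A has given up 0.33 e of charge at the transition state. The frontier orbitals give the matching pair of numbers, for the gap from the HOMO of partner B to the LUMO of partner A at B3LYP-D3(BJ)/def2-SVP, 6.2 eV, is larger than the gap from the HOMO of partner A to the LUMO of partner B at B3LYP-D3(BJ)/def2-SVP, 1.7 eV.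

The energies remain, and their convention is stated once: energies are given in electronic energy at B3LYP-D3(BJ)/def2-TZVP//B3LYP-D3(BJ)/def2-SVP in the gas phase, unless something else is named, and a barrier is counted from the separated molecules. For the overall change the calculation finds a reaction energy of -26.1 kcal/mol in electronic energy between the separate, relaxed molecules of the two sides at B3LYP-D3(BJ)/def2-TZVP//B3LYP-D3(BJ)/def2-SVP in the gas phase. The saddle point itself corresponds to a -4.3 kcal/mol barrier in electronic energy above the separated molecules at B3LYP-D3(BJ)/def2-TZVP//B3LYP-D3(BJ)/def2-SVP in the gas phase. Regarding this quantity, the blind forecast of 9.5 kcal/mol for the barrier in electronic energy above the separated molecules at B3LYP-D3(BJ)/def2-TZVP//B3LYP-D3(BJ)/def2-SVP in the gas phase came out 13.8 kcal/mol too high. For steps of this kind the more reliable ωB97M-V/def2-TZVP puts the reaction energy about 11 kcal/mol lower than B3LYP-D3(BJ)/def2-TZVP does, which would make it about -37 kcal/mol for this step.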